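The groups at the reacting atoms can be read off the labelled drawing, `C[C:5]#[N+:6][CH2-:3].CC[C:9]#[C:8]C(=O)OC>>CC[C:9]1=[C:8](C(=O)OC)[C:5](C)=[N:6][CH2:3]1`. The step drawn here, read from left to right, is a 1,3-dipolar cycloaddition of a nitrile ylide to an alkyne. On the left stand two molecules. The nitrile ylide is a chain of three atoms, C5, N6 and C3: C5 carries a methyl group and is joined to N6 by a triple bond, N6 bears a formal positive charge, and C3 is a methylene end with a formal negative charge. The alkyne has C8 and C9 as its triple-bonded carbons. A methyl ester group sits on C8, and an ethyl group sits on C9. The right side holds one molecule, a five-membered ring with one nitrogen atom and no formal charge. C5-C8 forms, a new bond between the ylide carbon that carries the methyl group and the alkyne carbon that carries the ester. C3-C9 forms as well, a new bond between the methylene end and the carbon that carries the ethyl group. The drawing shows no bond gone between any two atoms. C8-C9 is drawn triple in the alkyne and double in the ring, and the carbon-nitrogen bond drawn triple in the ylide is drawn double in the ring. Reaction energies are differences between the separate, relaxed molecules of the two sides; the geometries come from B3LYP-D3(BJ)/def2-SVP and stay the same at both levels; the comparison is of electronic energies in the gas phase. This step's reaction energy is -98.1 kcal/mol at B3LYP-D3(BJ)/def2-SVP and -91.1 kcal/mol at B3LYP-D3(BJ)/def2-TZVP; that is a shift of +7.0 kcal/mol. Within the class, over 296 counted steps, the median shift is +5.6 kcal/mol and eight of ten fall between +5.1 kcal/mol and +6.4 kcal/mol; this step, one of those counted, lies over that span. For a further step in this class, the class's rule gives that step's reaction energy at B3LYP-D3(BJ)/def2-TZVP as the one at B3LYP-D3(BJ)/def2-SVP plus 5.6 kcal/mol, allowing 0.8 kcal/mol (how far that span reaches from its median); the margin tells how well the one level can stand in for the other in this class, not how accurate either is. For this step the rule yields -98.1 kcal/mol plus 5.6 kcal/mol, that is -92.5 kcal/mol; the value computed at B3LYP-D3(BJ)/def2-TZVP is -91.1 kcal/mol, 1.4 kcal/mol away, outside the margin. For steps of this kind the more reliable ωB97M-V/def2-TZVP puts the reaction energy about 9 kcal/mol lower than B3LYP-D3(BJ)/def2-TZVP does, which would make it about -100 kcal/mol for this step.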